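First thought on seeing `C1O[C@H:6]2[CH2:1][C@@H:4]12>>C1O[CH:6]=[CH:1][CH2:4]1`: the forecaster pictured a ring opening coupled to a hydrogen shift. Before going on, I want the structures straight for later. The reactant has a three-membered carbon ring of C1, C4 and C6. That ring shares the C4-C6 edge with a four-membered ring that holds the oxygen. The oxygen is bonded to C6, and C1 is the methylene carbon that carries H1. The bond list is short: C4-H1 forms, C1-H1 breaks, C4-C6 breaks, and C1-C6 rises to a double bond. So H1 travels from C1 to its neighbour C4. Opening the shared edge merges the two small rings into one five-membered ring. In that ring C6 keeps its oxygen and is now one end of the double bond.

Now the reasoning from the structures alone. The forecaster reasoned, mistakenly, that H1 would have to cross a ring bond that was itself being stretched to breaking; H1 in fact crosses C1-C4, which stays intact while C4-C6 breaks. On the forecaster's premise the step should be a demanding one, with a ring opening of this kind in a bare three-membered ring as the reference. The forecaster argued that the oxygen on C6 should ease things. As C4-C6 stretched, C6 should take on cationic character that the oxygen lone pair could stabilize. Electron density would be left on C4, and H1 would move with proton-like character toward it. The forecaster concluded that this polarization should make the concerted path much more accessible than a purely homolytic opening. It reasoned that the barrier would be set mostly by the half-broken ring bond and the half-transferred hydrogen. It expected a barrier below that of the bare ring isomerization.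

For the geometry, the forecaster assumed that the hydrogen could migrate only once the ring bond was substantially open. It expected C4-C6 to be largely broken at the saddle point, and it expected H1 to sit roughly midway between C1 and C4. The forecaster concluded that a ring bond far along and a hydrogen shift at its midpoint would make the transition state central.

On to the numbers, starting with the conventions I need to remember. The level is ωB97M-V/def2-TZVP//B3LYP-D3(BJ)/def2-SVP in the gas phase and the energies are given in electronic energy, unless something else is named; a barrier is counted from the minimum at the reactant end of the path. How high is the climb, then? For this step the calculation finds a barrier in electronic energy above the minimum at the reactant end of the path at ωB97M-V/def2-TZVP//B3LYP-D3(BJ)/def2-SVP in the gas phase that comes to 64.0 kcal/mol. The blind forecast of 54.0 kcal/mol for the barrier in electronic energy above the minimum at the reactant end of the path at ωB97M-V/def2-TZVP//B3LYP-D3(BJ)/def2-SVP in the gas phase lies 10.0 kcal/mol under the calculated value. The step as a whole comes with a reaction energy in electronic energy between the minima at the two ends of the path at ωB97M-V/def2-TZVP//B3LYP-D3(BJ)/def2-SVP in the gas phase that comes to -32.2 kcal/mol.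

Next, the geometry, beginning with the hydrogen on its way out. The optimised structures have C1-H1 measuring 1.10 Å at the reactant end of the path and C1-H1 measuring 1.42 Å at the transition state. The forecast of 1.35 Å for C1-H1 is 0.07 Å shorter than the calculated value and counts as a hit. At the receiving carbon the computed path has C4-H1 measuring 1.22 Å and C4-H1 measuring 1.10 Å at the product end of the path. Setting the two carbon-hydrogen distances side by side, C1-H1 at the transition state, 1.42 Å, is longer than C4-H1, 1.22 Å.

Then the ring bond itself, the one that has to open. Here the calculation has C4-C6 measuring 1.51 Å at the reactant end of the path and C4-C6 measuring 1.53 Å at the transition state. For this distance, the forecast of 2.10 Å for C4-C6 is 0.57 Å longer than the calculated value.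

How far has each bond come? Lengths alone leave that open, so bond orders are the next thing to look at. Charges are IAO charges and bond orders are Wiberg bond orders in the IAO basis, at B3LYP-D3(BJ)/def2-SVP. The two bonds to the moving hydrogen show a bond order of 0.56 for C4-H1 at the transition state and a bond order of 0.36 for C1-H1. The two carbon-carbon bonds of the old ring show a bond order of 0.90 for C4-C6 and a bond order of 1.11 for C1-C6. Worth writing down as a direct pair: the bond order of C1-H1 at the transition state, 0.36, is smaller than that of C4-C6, 0.90. Expressed as progress, C4-H1 stands at 58% of its change in bond order at the transition state, and C1-H1 stands at 62% of its change in bond order. For the ring bond, C4-C6 stands at 6% of its change in bond order. C1-H1 is further along than C4-C6 at the transition state, and at the transition state, C4-C6 is less advanced than C4-H1. Over the whole set, on average the three forming and breaking bonds stand at 42% of their change in bond order at the transition state. The blind forecast that the transition state would be central holds: the transition state is central.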